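How high is the barrier when these two ketenes join into one ring?

Start with the groups on the atoms that react, as the drawing has them: `CC[CH:6]=[C:5]=O.COC(C)=[C:8]=[O:1]>>CC[C@@H:6]1[C:5](=O)[O:1]/[C:8]1=C(\C)OC`. One ketene, `CC[CH:6]=[C:5]=O`, carries an ethyl group and a hydrogen on C6, and C6 is double-bonded to C5, the carbon that holds the carbonyl oxygen of this molecule. The other ketene, `COC(C)=[C:8]=[O:1]`, has C8 double-bonded to O1 on one side and to a neighbouring carbon on the other. That neighbouring carbon bears a methyl group and a methoxy group, so both groups sit one atom away from C8. The ethyl group stands directly on C6.

Now look across the arrow at `CC[C@@H:6]1[C:5](=O)[O:1]/[C:8]1=C(\C)OC`. Its ring has four atoms, and going around it you meet C6, C5, O1 and C8. C6 now holds the ethyl group, the hydrogen, C5 and C8, which makes it a stereocentre, drawn with one definite configuration. C5 keeps its carbonyl oxygen outside the ring. C8 stays double-bonded to the carbon with the methyl and methoxy groups, so that double bond stands outside the ring as well.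

Two bonds form to get there. C6-C8 forms and joins carbon to carbon. C5-O1 forms and closes the ring through oxygen. C6-C5 drops to a single bond. C8-O1 drops to a single bond. O1 therefore ends up inside the ring, while the oxygen on C5 remains a carbonyl oxygen. Those are the bond changes, and the height of the barrier is your question.

No structure was relaxed in a solvent: each number there rests on single points at the gas-phase geometries and is set against the gas phase; energies are electronic, at B3LYP-D3(BJ)/def2-SVP, the barrier counted from the complex of the two partners; 0.5 kcal/mol or less counts as about the same. For this ring formation the calculation gives a barrier of 15.4 kcal/mol in the gas phase. The conductor-like model lowers the barrier by 6.1 kcal/mol in acetonitrile and lowers it by 3.2 kcal/mol in toluene. SMD lowers the barrier by 5.8 kcal/mol in acetonitrile and lowers it by 2.6 kcal/mol in toluene. The two continuum models part most for toluene: SMD gives a barrier 0.6 kcal/mol higher than the conductor-like model. The methoxy group stands on the carbon next to C8 on both sides of the arrow. Charges are IAO charges. The labelled atoms are C5 and C6 of the ethyl-bearing ketene and C8 and O1 of the methoxy-bearing ketene; C6-C8 and C5-O1 form, and C6-C5 and C8-O1 each drop to a single bond. At the transition state the labelled atoms bear about as much charge, signs aside, as at the reactant end of the path. Take 100 steps computed alike whose labelled atoms bear about as much charge, signs aside, at the transition state: acetonitrile in the conductor-like model lowers the barrier in 51 of them, leaves it about the same in 33 and raises it in 16; this step is among the 51 with the lower barrier; in SMD acetonitrile lowers this step's barrier.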